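In `C[C-:5]([N+:10](C1CC1)=[CH2:4])[CH:9]=[C:3](C)[CH3:6]>>C/[C:5]([N:10](C1CC1)[CH3:4])=[CH:9]/[C:3](C)=[CH2:6]`, what do the two bonds that have to be made and broken, H6-C4 and H6-C6, change in the molecule?

As drawn, from left to right, this step is a [1,6] shift of hydrogen from a methyl group, cis to the dipole on the far carbon of the vinyl group, to the methylene end of a vinyl azomethine ylide, giving an N-methyl-1-aminodiene.

H6-C4 is the new bond and H6-C6 is lost: one bond forms and one breaks. The reactant `[CH2:4]=[N+:10]([C-:5](C)[CH:9]=[C:3](C)[CH3:6])C1CC1` is the vinyl azomethine ylide; as drawn, N10 carries the formal positive charge and a double bond to C4, and C5 carries the formal negative charge. On the left C4 is a methylene end with two hydrogens; on the right it has three, H6 among them, and is a methyl group on N10. C6 is on the left a methyl group on C3, which bears a second methyl group as well; on the right C6 is a methylene end with two hydrogens. N10-C4 drops to a single bond, and N10 becomes a neutral amine nitrogen that also bears the three-membered ring. C3-C9 drops to a single bond, C6-C3 rises to a double bond, and C9-C5 rises to a double bond. The product `[CH2:6]=[C:3](C)/[CH:9]=[C:5](/C)[N:10]([CH3:4])C1CC1` is the aminodiene, a neutral molecule with no formal charges: the double bonds C6-C3 and C9-C5 are joined through C3-C9, and N10 stands on C5, the end of the diene opposite C6.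

Geometries, harmonic frequencies and energies are all computed at B3LYP-D3(BJ)/def2-SVP in the gas phase; the two reaction energies told here are taken between the reactant and the product, each at its lowest located minimum, as the product side's energy less the reactant side's; in this class one molecule becomes another. A correction of +0.7 kcal/mol leads from this step's reaction energy of -22.6 kcal/mol in electronic energy to -21.9 kcal/mol with zero-point energy. Every vibration keeps some energy even at absolute zero, its zero-point energy, and the correction is the change of that energy; the number of molecules stays the same, so no free motion is traded for vibration: the correction comes from vibrations that have grown stiffer or softer. Across all classes, over 17,607 computed steps in which one molecule becomes another (none larger than 26 non-hydrogen atoms), the middle one of the corrections is 0.0 kcal/mol; four in five stay between -0.9 kcal/mol and +1.9 kcal/mol; so the rule by the count of molecules reads, for a step of no known class: its electronic reaction energy unchanged, with 1.9 kcal/mol as the margin. In this one class 127 steps are counted: median correction +1.0 kcal/mol, four fifths of them between +0.6 kcal/mol and +1.6 kcal/mol; the step told here stands inside that range. The class's rule gives a further step's reaction energy with zero-point energy as its electronic reaction energy plus 1.0 kcal/mol, and its margin is 0.6 kcal/mol (how far that range reaches from its median: at least four in five of the counted steps stay within that margin); it is the correction's spread that the margin measures: how accurate the reaction energy is at this level is another matter; a class whose margin is over half of its median (0.6 kcal/mol on 1.0 kcal/mol) settles the correction's sign in four cases of five and leaves its size between +0.6 kcal/mol and +1.6 kcal/mol: the sign carries over, the amount does not. Worked on this step, the rule by the count of molecules keeps -22.6 kcal/mol; the calculation has -21.9 kcal/mol; the two lie 0.7 kcal/mol apart, inside the count's margin of 1.9 kcal/mol. By the class's median, -22.6 kcal/mol plus 1.0 kcal/mol, the estimate for this step is -21.6 kcal/mol: a gap of 0.3 kcal/mol to the computed -21.9 kcal/mol, inside the class's margin of 0.6 kcal/mol; the nearer estimate is the class's.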